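`C/[C:8](=N/N)[O:7][C:4](=O)[NH:1]N`

How much does the barrier of this step depend on the kind of calculation, and what should I allow for on a next step of the same sort?

Start with the drawing, where C8 carries a methyl group, a double bond to a nitrogen that bears an amino group, and O7, which links it to the carbonyl carbon C4: `C/[C:8](=N/N)[O:7][C:4](=O)[NH:1]N>>C/[C:8](=N/N)[NH:1]N.O=[C:4]=[O:7]`. The bonds that change in this step: a carbon-nitrogen bond forms, a carbon-nitrogen bond breaks, a carbon-oxygen bond breaks and a carbon-oxygen single bond becomes a double bond; the members of its class, steps that start from one molecule, drawn from two public data sets and recomputed here, share this pattern. For the class it counts which bonds change and which of them share an atom, nothing else in the molecule; no member has more than 10 non-hydrogen atoms.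

Beyond O7, C4 holds its carbonyl oxygen and N1, and N1 carries one hydrogen and an amino group. One molecule comes apart into two here. N1-C8 forms, N1-C4 breaks and C8-O7 breaks. C4-O7 rises to a double bond. At the saddle point N1, C4, O7 and C8 form a ring of four atoms. What is new in the products is carbon dioxide, with C4 doubly bonded to O7 and to its carbonyl oxygen, and a carbon-nitrogen bond that puts N1 with its amino group on C8 in the place of O7.

Barriers from the minimum at the reactant end of the path, in electronic energy, in the gas phase, on geometries optimised at B3LYP-D3(BJ)/def2-SVP. 50.9 kcal/mol at M06-2X/def2-TZVP, 48.1 kcal/mol at ωB97M-V/def2-TZVP: this step's barrier moves by -2.8 kcal/mol between the two. That move has a median of -2.5 kcal/mol in its class (128 steps computed alike) and runs from -3.8 kcal/mol to -1.5 kcal/mol in eight of ten: this step lies inside that span. The barrier at ωB97M-V/def2-TZVP of a next step computed alike is estimated by its barrier at M06-2X/def2-TZVP with the class's median added, give or take 1.3 kcal/mol: of the steps counted, eight of ten or more bear that out. If nothing is added, this step's barrier at M06-2X/def2-TZVP is 2.8 kcal/mol off the one at ωB97M-V/def2-TZVP; adding the median gives 48.4 kcal/mol and leaves 0.3 kcal/mol: within the allowance. This step is itself among the 128 steps counted.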